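`CC(C)/[CH:1]=[S+:6]/[O-:2].O=C[CH:8]=[CH2:5]>>CC(C)[C@H:1]1[S:6][O:2][CH2:5][C@@H:8]1C=O`

`CC(C)/[CH:1]=[S+:6]/[O-:2].c1coc([CH:8]=[CH2:5])n1>>CC(C)[C@@H:1]1[S:6][O:2][CH2:5][C@H:8]1c1ncco1`

The two reactions shown share their class: either one, taken from left to right as drawn, is a 1,3-dipolar cycloaddition of a sulfine (a thiocarbonyl oxide) to an alkene.

One group separates the formyl member from the oxazol-2-yl member: C8 bears a formyl group in the one and an oxazol-2-yl group in the other. The left-hand side of each reaction holds two molecules. One is the sulfine, the same in both members: C1, bearing an isopropyl group and a hydrogen, is double-bonded to S6, and S6, with a formal positive charge, is bonded to O2, with a formal negative charge. The other is the alkene with the double bond C8-C5, in which C5 is a terminal methylene carbon. The right-hand side of each holds one neutral molecule, a ring of five atoms in the sequence C1, S6, O2, C5, C8. Two bonds are new there: C1-C8 forms, and O2-C5 forms. No bond between the labelled atoms is gone entirely: C1-S6 drops to a single bond, and C8-C5 drops to a single bond. The varied group sits directly on C8, an atom whose bonds change, on both sides: on an alkene carbon at the left, on a ring carbon bonded to C1 and C5 at the right. The oxazol-2-yl group is attached through the ring carbon that lies between its oxygen and its nitrogen, the formyl group through its carbon.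

The reaction energies compared are electronic ones, from the single level B3LYP-D3(BJ)/def2-SVP; both reaction energies are defined alike: the difference between the separate, relaxed molecules of the two sides, with the left-hand side subtracted; lower means further towards the negative; at 1.0 kcal/mol or less apart, two reaction energies are too close to call; in the solvent model no structure is relaxed again: reactants and products stand as optimised in the gas phase. In the gas phase, -40.5 kcal/mol is computed as the reaction energy of the formyl member, -41.5 kcal/mol as that of the oxazol-2-yl member; with a difference of 1.0 kcal/mol no lower member is named. The reaction energies in a conductor-like polarizable continuum model of acetonitrile are -37.0 kcal/mol (the formyl member) and -38.1 kcal/mol (the oxazol-2-yl member); the oxazol-2-yl member's reaction energy is the lower of the two, by 1.1 kcal/mol. Subtracting the formyl member's reaction energy from the oxazol-2-yl member's gives the energy of a formal exchange: the oxazol-2-yl member's reaction forwards, the formyl member's backwards. Between the gas phase and the conductor-like model of acetonitrile the shifts in reaction energy are +3.5 kcal/mol for the formyl member, +3.4 kcal/mol for the oxazol-2-yl member; the difference was -1.0 kcal/mol and becomes -1.1 kcal/mol: a change of 0.1 kcal/mol. From 376 reactions of this class 480 pairs were formed and counted: this change of medium shifts a reaction energy by 3.4 kcal/mol and the difference within a pair by 0.6 kcal/mol, median sizes; in eight pairs out of ten the difference changes by at most 1.1 kcal/mol; a lower member can be named in the gas phase in 374 pairs: in the conductor-like model of acetonitrile the same member is lower in 338, the other in none, and the call is too close in 36; this pair was itself counted. Given a further pair from this class, carry the difference in the gas phase over unchanged; eight times out of ten the difference in the conductor-like model of acetonitrile lies within 1.1 kcal/mol of that; the lower member stays the lower in 338 of 374 pairs that can be ranked; the 0.6 kcal/mol of a difference compares with 3.4 kcal/mol for a reaction energy on its own: at least double; whether the continuum model is right in itself, these counts do not say. The rule, applied to this pair, misses by 0.1 kcal/mol, within the 1.1 kcal/mol allowed; the call is too close in the gas phase; in the conductor-like model of acetonitrile the lower reaction energy belongs to the oxazol-2-yl member.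

How often such an estimate holds was counted on some computed cases of the class; for further cases it may hold less often.

The def2-SVP basis is too small for the bonds of oxidised sulfur. On the same geometries the more reliable ωB97M-V/def2-TZVP gives gas-phase reaction energies of -32.5 kcal/mol for the formyl member and -34.1 kcal/mol for the oxazol-2-yl member.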